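How high is the barrier of this step, when one saddle point can carry several different numbers? Let us go slowly, and start with the drawing: `CC/[C:2](=[N:1]\C(F)(F)F)[N:5](C)[C:8](C)=O>>CC/[C:2]([N:1](C(F)(F)F)[C:8](C)=O)=[N:5]\C`. On the left, N1 carries the trifluoromethyl group and is joined to C2 by a double bond. C2 also carries an ethyl group and N5. N5 carries a methyl group and the acetyl group, whose carbonyl carbon is C8. On the right, the acetyl group stands on N1 beside the trifluoromethyl group, and N5 keeps its methyl group. C8-N1 forms and C8-N5 breaks. N5-C2 rises to a double bond and C2-N1 drops to a single bond.

The step drawn here, read from left to right, is a 1,3-shift of an acyl group between the two nitrogens of an amidine.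

What would one expect from these structures? The forecaster pictured the acetyl carbon bridging both nitrogens on the way across. It reasoned that the trifluoromethyl group would deplete the lone pair on N1. It thought that this would make the attack on C8 sluggish. The forecaster argued that the push-pull amidine and the acetyl carbonyl should work against that. For the product, the forecaster expected N1 to be a poor donor. It reasoned that donation into the acetyl group and into the new double bond would both be weakened. The forecaster concluded that the step should be uphill.

Now for numbers: what follows is electronic energy at ωB97M-V/def2-TZVP on geometries from B3LYP-D3(BJ)/def2-SVP in the gas phase, with each barrier counted from the reactant at its lowest located minimum, wherever nothing else is named. The calculation finds a barrier of 32.5 kcal/mol in electronic energy above the reactant at its lowest located minimum at ωB97M-V/def2-TZVP//B3LYP-D3(BJ)/def2-SVP in the gas phase. For this climb, the blind forecast of 32.0 kcal/mol for the barrier in electronic energy above the reactant at its lowest located minimum at ωB97M-V/def2-TZVP//B3LYP-D3(BJ)/def2-SVP in the gas phase proved 0.5 kcal/mol too low, which counts as a hit.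

The kind of energy is the first thing to vary. Next on the ladder comes a barrier of 30.3 kcal/mol in electronic energy with zero-point energy above the reactant at its lowest located minimum at ωB97M-V/def2-TZVP//B3LYP-D3(BJ)/def2-SVP in the gas phase. The following rung holds a barrier of 30.5 kcal/mol in enthalpy above the reactant at its lowest located minimum at ωB97M-V/def2-TZVP//B3LYP-D3(BJ)/def2-SVP in the gas phase. The quantity on the next rung is the gap between the saddle point and the minimum it is counted from, with every thermal term included, and it is what enters a rate expression. This rung holds a barrier of 30.3 kcal/mol in free energy (harmonic, 1 atm) above the reactant at its lowest located minimum at ωB97M-V/def2-TZVP//B3LYP-D3(BJ)/def2-SVP in the gas phase. Its partner is a barrier of 30.3 kcal/mol in free energy (harmonic, 1 M) above the reactant at its lowest located minimum at ωB97M-V/def2-TZVP//B3LYP-D3(BJ)/def2-SVP in the gas phase. Then comes a barrier of 30.2 kcal/mol in free energy (low modes after Grimme, 1 atm) above the reactant at its lowest located minimum at ωB97M-V/def2-TZVP//B3LYP-D3(BJ)/def2-SVP in the gas phase. The last rung is a barrier of 30.2 kcal/mol in free energy (low modes after Grimme, 1 M) above the reactant at its lowest located minimum at ωB97M-V/def2-TZVP//B3LYP-D3(BJ)/def2-SVP in the gas phase.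

Now keep the geometries and change the method. Side by side, with the saddle point and the minima on both sides kept as optimised at B3LYP-D3(BJ)/def2-SVP, the barrier in electronic energy above the reactant at its lowest located minimum in the gas phase comes to 31.0 kcal/mol at B3LYP-D3(BJ)/def2-SVP, 35.3 kcal/mol at M06-2X/6-31G(d), 30.3 kcal/mol at PBE0-D3(BJ)/def2-TZVP, 31.6 kcal/mol at ωB97X-D/def2-TZVP and 32.5 kcal/mol at ωB97M-V/def2-TZVP. One at a time, with B3LYP-D3(BJ)/def2-SVP as the reference, M06-2X/6-31G(d)//B3LYP-D3(BJ)/def2-SVP gives a barrier, counted from the reactant at its lowest located minimum, that is 4.3 kcal/mol higher, in electronic energy in the gas phase. Next, with B3LYP-D3(BJ)/def2-SVP as the reference, PBE0-D3(BJ)/def2-TZVP//B3LYP-D3(BJ)/def2-SVP moves the barrier, counted from the reactant at its lowest located minimum, by no more than 0.7 kcal/mol, in electronic energy in the gas phase: the two values count as about the same. In turn, with B3LYP-D3(BJ)/def2-SVP as the reference, ωB97X-D/def2-TZVP//B3LYP-D3(BJ)/def2-SVP moves the barrier, counted from the reactant at its lowest located minimum, by no more than 0.6 kcal/mol, in electronic energy in the gas phase: the two values count as about the same.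

Last comes the surrounding medium. Acetonitrile goes first: the barrier, counted from the reactant at its lowest located minimum, falls by 1.3 kcal/mol on the way from the gas phase into a conductor-like polarizable continuum model of acetonitrile, at B3LYP-D3(BJ)/def2-SVP, in electronic energy, and the barrier, counted from the reactant at its lowest located minimum, falls by 1.2 kcal/mol on the way from the gas phase into the SMD (solvation model based on density) continuum model of acetonitrile, at B3LYP-D3(BJ)/def2-SVP, in electronic energy. Toluene is next: the barrier, counted from the reactant at its lowest located minimum, moves by 0.7 kcal/mol on the way from the gas phase into a conductor-like polarizable continuum model of toluene, at B3LYP-D3(BJ)/def2-SVP, in electronic energy: the two values count as about the same. The barrier, counted from the reactant at its lowest located minimum, moves by 0.8 kcal/mol on the way from the gas phase into the SMD (solvation model based on density) continuum model of toluene, at B3LYP-D3(BJ)/def2-SVP, in electronic energy: the two values count as about the same.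

Now to where the step leads. The step has a reaction energy that comes to 9.5 kcal/mol in electronic energy between the reactant and the product, each at its lowest located minimum at ωB97M-V/def2-TZVP//B3LYP-D3(BJ)/def2-SVP in the gas phase. The path shows a reaction energy that comes to 14.3 kcal/mol in electronic energy between the minima at the two ends of the path at ωB97M-V/def2-TZVP//B3LYP-D3(BJ)/def2-SVP in the gas phase. The optimisation yields a reaction energy that comes to 14.3 kcal/mol in electronic energy between the minima at the two ends of the path at B3LYP-D3(BJ)/def2-SVP in the gas phase. The blind forecast of 5.0 kcal/mol for the reaction energy in electronic energy between the reactant and the product, each at its lowest located minimum at ωB97M-V/def2-TZVP//B3LYP-D3(BJ)/def2-SVP in the gas phase proved 4.5 kcal/mol too low.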